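The 4-methoxyphenyl member is drawn as `COc1ccc([C:2](=O)[O:7]/[CH:1]=[CH:9]\[CH:3]=[N:4]\C)cc1>>COc1ccc([C:2](=O)[N:4](C)/[CH:3]=[CH:9]\[CH:1]=[O:7])cc1`, and the (trimethylsilyl)methyl member as `C[Si](C)(C)C[C:2](=O)[O:7]/[CH:1]=[CH:9]\[CH:3]=[N:4]\C>>C[Si](C)(C)C[C:2](=O)[N:4](C)/[CH:3]=[CH:9]\[CH:1]=[O:7]`. One class holds both reactions shown: taken from left to right as drawn, either one is a 1,5-shift of an acyl group from oxygen to nitrogen.

One group is exchanged between the two members, the group on C2: a 4-methoxyphenyl group in the 4-methoxyphenyl member, a (trimethylsilyl)methyl group in the (trimethylsilyl)methyl member. On the left-hand side of each reaction stands an ester. Its carbonyl carbon C2 is bonded to O7, and O7 is bonded to C1, the end of an open chain in which C1 is double-bonded to C9, C9 is singly bonded to C3, and C3 is double-bonded to N4, an imine nitrogen with a methyl group. On the right-hand side stands an amide, with C2 bonded to N4, and the chain ends in an aldehyde at C1. The right-hand side has the new bond N4-C2, and O7-C2 is lost. Along the chain, C3-C9 and C1-O7 each rise to a double bond, while N4-C3 and C9-C1 each drop to a single bond. The changed group stands on C2 on both sides: directly on an atom whose bonds change. In the 4-methoxyphenyl member a ring carbon is bonded to C2, and the methoxy group stands on the ring position opposite that carbon. In the (trimethylsilyl)methyl member a methylene carbon is bonded to C2, and the trimethylsilyl group stands on that methylene carbon.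

Both reaction energies are defined alike: the difference between the reactant and the product, each at its lowest located minimum, with the left-hand side subtracted; only the level changes; the reaction energies stay electronic and in the gas phase; reaction energies are ranked with their signs, the more negative being the lower, and not ranked at 1.0 kcal/mol or less apart; the same structures, those optimised at B3LYP-D3(BJ)/def2-SVP, are used at both levels. At B3LYP/def2-SVP the 4-methoxyphenyl member shows a reaction energy of -3.8 kcal/mol, the (trimethylsilyl)methyl member one of -2.6 kcal/mol: a difference of 1.2 kcal/mol, and the 4-methoxyphenyl member lies lower. For the reaction energy at B3LYP-D3(BJ)/def2-SVP the calculation returns -6.9 kcal/mol for the 4-methoxyphenyl member and -6.1 kcal/mol for the (trimethylsilyl)methyl member; neither is named as the lower, since 0.8 kcal/mol is too close to call. On paper, the (trimethylsilyl)methyl member's reaction forwards and the 4-methoxyphenyl member's backwards add up to an exchange, whose energy is the (trimethylsilyl)methyl member's reaction energy less the 4-methoxyphenyl member's. Between B3LYP/def2-SVP and B3LYP-D3(BJ)/def2-SVP the shifts in reaction energy are -3.1 kcal/mol for the 4-methoxyphenyl member, -3.5 kcal/mol for the (trimethylsilyl)methyl member; that takes the difference from +1.2 kcal/mol to +0.8 kcal/mol: a change of 0.4 kcal/mol. For 170 pairs from 149 reactions of the class, by size, reaction energies shift by 2.9 kcal/mol in the median and differences change by 0.6 kcal/mol; eight in ten differences change by no more than 2.2 kcal/mol; 112 pairs can be ranked at B3LYP/def2-SVP, and at B3LYP-D3(BJ)/def2-SVP the ranking is unchanged in 101, reversed in none and lost, as too close, in 11; this pair was itself counted. For a pair of the class that was not counted, take the difference at B3LYP-D3(BJ)/def2-SVP to be its value at B3LYP/def2-SVP: within 2.2 kcal/mol of that value eight times out of ten; in 101 of the 112 ranked pairs the lower member stays the same; one reaction energy alone shifts by 2.9 kcal/mol in the median, at least double the 0.6 kcal/mol of a difference; the accuracy of either level is not what these counts test. In this pair the difference changes by 0.4 kcal/mol, within the rule's 2.2 kcal/mol; the 4-methoxyphenyl member lies lower at B3LYP/def2-SVP, while at B3LYP-D3(BJ)/def2-SVP no lower member can be named.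

How often such an estimate holds was counted on some computed cases of the class; for further cases it may hold less often.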